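`COc1ccc([C:9]2=[C:4](Cl)[CH2:2][O:5][C:3](=O)[CH2:8]2)cc1>>COc1ccc([C:9]([C:4](Cl)=[CH2:2])=[CH2:8])cc1.O=[C:3]=[O:5]`

`CO[C:9]1=[C:4](Cl)[CH2:2][O:5][C:3](=O)[CH2:8]1>>CO[C:9]([C:4](Cl)=[CH2:2])=[CH2:8].O=[C:3]=[O:5]`

Taken from left to right as drawn, the one reaction is a retro-hetero-Diels-Alder loss of carbon dioxide from a 3,6-dihydro-2-pyranone to a diene and so is the other.

In the 4-methoxyphenyl member and the methoxy member alike, the left-hand side is a six-membered ring of the atoms C9, C4, C2, O5, C3 and C8. This ring is a cyclic ester, with a double bond between C9 and C4, chlorine on C4, methylene groups at C2 and C8, and the carbonyl carbon C3 bonded to the ring oxygen O5. The right-hand side of each member holds two molecules: carbon dioxide, built from C3, O5 and the carbonyl oxygen, and an open-chain diene with the carbon sequence C2, C4, C9, C8. Two bonds break and none forms between separate atoms: C8-C3 and C2-O5 are lost, so the ring is parted into those two molecules. C8-C9 rises to a double bond, as do C4-C2 and O5-C3, and C9-C4 drops to a single bond. The one group changed stands on C9. In the 4-methoxyphenyl member it is a benzene ring bonded to C9 through carbon, with its methoxy group at the para position; in the methoxy member it is a methoxy group bonded to C9 through oxygen. C9 is a ring atom on the left-hand side and an inner diene carbon on the right-hand side. On both sides the group sits directly on this end of C8-C9 and C9-C4, next to C8, the atom that loses C8-C3.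

The same structures, those optimised at B3LYP-D3(BJ)/def2-SVP, are used at both levels; reaction energies are ranked with their signs, the more negative being the lower, and not ranked at 1.0 kcal/mol or less apart; only the level changes; the reaction energies stay electronic and in the gas phase; both reaction energies are defined alike: the difference between the separate, relaxed molecules of the two sides, with the left-hand side subtracted.

At B3LYP-D3(BJ)/def2-SVP the reaction energy of the 4-methoxyphenyl member is 3.6 kcal/mol and that of the methoxy member -1.4 kcal/mol; the two differ by 5.0 kcal/mol, with the methoxy member the lower.

The 4-methoxyphenyl member has a reaction energy of -3.1 kcal/mol at B3LYP-D3(BJ)/def2-TZVP, the methoxy member one of -7.8 kcal/mol; the difference comes to 4.7 kcal/mol, and the lower value belongs to the methoxy member.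

Run the methoxy member's reaction forwards and the 4-methoxyphenyl member's backwards, on paper: the energy of that exchange is the methoxy member's reaction energy less the 4-methoxyphenyl member's.

The 4-methoxyphenyl member's reaction energy shifts by -6.7 kcal/mol between B3LYP-D3(BJ)/def2-SVP and B3LYP-D3(BJ)/def2-TZVP; the methoxy member's shifts by -6.4 kcal/mol: the difference goes from -5.0 kcal/mol to -4.7 kcal/mol, a change of 0.3 kcal/mol.

From 306 reactions of this class 387 pairs were formed and counted: a reaction energy shifts by 6.6 kcal/mol in the median, a difference by 0.3 kcal/mol (sizes only); eight in ten differences change by 0.8 kcal/mol at most; a lower member can be named at B3LYP-D3(BJ)/def2-SVP in 285 pairs: at B3LYP-D3(BJ)/def2-TZVP the same member is lower in 259, the other in none, and the call is too close in 26; that count includes this pair.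

For one more pair from the class, the difference at B3LYP-D3(BJ)/def2-SVP is kept as the estimate at B3LYP-D3(BJ)/def2-TZVP, with 0.8 kcal/mol either way covering eight cases out of ten; in 259 of the 285 ranked pairs the lower member stays the same; one reaction energy alone shifts by 6.6 kcal/mol in the median, at least double the 0.3 kcal/mol of a difference; agreement between the two settings is counted; the accuracy of either level is a separate matter.

This pair: a change of 0.3 kcal/mol in the difference, within the 0.8 kcal/mol that covers eight pairs in ten; and the methoxy member keeps the lower reaction energy from B3LYP-D3(BJ)/def2-SVP to B3LYP-D3(BJ)/def2-TZVP.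

How often such an estimate holds was counted on some computed cases of the class; for further cases it may hold less often.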